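The question is how high the barrier of the step `CC[C:3]#[N+:6][O-:8].CS(=O)(=O)/[CH:4]=[CH:5]/C>>CC[C:3]1=[N:6][O:8][C@@H:5](C)[C@@H:4]1S(C)(=O)=O` stands, and what that number depends on. In the first partner C3 carries an ethyl group and is joined to N6, which carries O8. In the second partner C4 carries the methylsulfonyl group and C5 carries a methyl group, and each of the two also bears one hydrogen. The new bonds are C3-C4 and O8-C5, so the product contains a five-membered ring. C4-C5 drops to a single bond, and C3-N6 drops from a triple to a double bond. The step drawn here, read from left to right, is a 1,3-dipolar cycloaddition of a nitrile oxide to an alkene.

The forecaster reasoned that the linear dipole would have to bend. The forecaster reasoned that the sulfonyl group on C4 would lower the frontier gap. The forecaster thought that substituents on both alkene carbons would slow the step. The forecaster expected these effects to leave the barrier somewhat above that of a terminal activated alkene and near the middle of the range for such steps. The forecaster reasoned that turning a carbon-carbon pi bond and a pi bond of the dipole into two sigma bonds would release energy. The disubstitution should trim that release slightly and the sulfonyl group should add little.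

Unless something else is named, an energy here is an electronic energy at ωB97M-V/def2-TZVP on geometries from B3LYP-D3(BJ)/def2-SVP in the gas phase and a barrier is counted from the separated molecules. The calculation gives a barrier that comes to 8.0 kcal/mol in electronic energy above the separated molecules at ωB97M-V/def2-TZVP//B3LYP-D3(BJ)/def2-SVP in the gas phase. As for the height of this climb, the blind forecast of 14.0 kcal/mol for the barrier in electronic energy above the separated molecules at ωB97M-V/def2-TZVP//B3LYP-D3(BJ)/def2-SVP in the gas phase came out 6.0 kcal/mol too high.

The next kind of energy brings a barrier that comes to 9.2 kcal/mol in electronic energy with zero-point energy above the separated molecules at ωB97M-V/def2-TZVP//B3LYP-D3(BJ)/def2-SVP in the gas phase. Enthalpy yields a barrier that comes to 8.5 kcal/mol in enthalpy above the separated molecules at ωB97M-V/def2-TZVP//B3LYP-D3(BJ)/def2-SVP in the gas phase. Free energy comes next, with a barrier that comes to 22.9 kcal/mol in free energy (harmonic, 1 atm) above the separated molecules at ωB97M-V/def2-TZVP//B3LYP-D3(BJ)/def2-SVP in the gas phase. The treatment of low modes after Grimme gives each vibration an entropy between that of a harmonic oscillator and that of a free rotor, closer to the rotor the softer the vibration, while zero-point energy and enthalpy stay harmonic. That treatment yields a barrier that comes to 23.3 kcal/mol in free energy (low modes after Grimme, 1 atm) above the separated molecules at ωB97M-V/def2-TZVP//B3LYP-D3(BJ)/def2-SVP in the gas phase. The other standard state gives a barrier that comes to 21.0 kcal/mol in free energy (harmonic, 1 M) above the separated molecules at ωB97M-V/def2-TZVP//B3LYP-D3(BJ)/def2-SVP in the gas phase. With that standard state and the low modes after Grimme, the count arrives at a barrier that comes to 21.4 kcal/mol in free energy (low modes after Grimme, 1 M) above the separated molecules at ωB97M-V/def2-TZVP//B3LYP-D3(BJ)/def2-SVP in the gas phase.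

All of these count from the separated molecules. The two partners also form a complex, and the count can start there. From that zero the calculation finds a barrier that comes to 18.1 kcal/mol in electronic energy above the complex of the two partners at ωB97M-V/def2-TZVP//B3LYP-D3(BJ)/def2-SVP in the gas phase. On the free-energy side the same zero brings a barrier that comes to 20.8 kcal/mol in free energy (harmonic, 1 M) above the complex of the two partners at ωB97M-V/def2-TZVP//B3LYP-D3(BJ)/def2-SVP in the gas phase. Counted from the complex of the two partners the barrier in electronic energy at B3LYP-D3(BJ)/def2-SVP in the gas phase is 15.1 kcal/mol higher than counted from the separated molecules. The depth of the complex is no sharp number here: in a double-zeta basis close partners borrow each other's basis functions, and that lowers both the complex and the transition state by a few kcal/mol against the separated molecules.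

The step leads to `CCC1=NO[C@@H](C)[C@@H]1S(C)(=O)=O`. The path closes with a reaction energy of -37.5 kcal/mol in electronic energy between the minima at the two ends of the path at ωB97M-V/def2-TZVP//B3LYP-D3(BJ)/def2-SVP in the gas phase. The other method has a reaction energy of -30.4 kcal/mol in electronic energy between the minima at the two ends of the path at B3LYP-D3(BJ)/def2-SVP in the gas phase. The separated molecules give a reaction energy of -51.5 kcal/mol in electronic energy between the separate, relaxed molecules of the two sides at ωB97M-V/def2-TZVP//B3LYP-D3(BJ)/def2-SVP in the gas phase. The blind forecast of -42.0 kcal/mol for the reaction energy in electronic energy between the separate, relaxed molecules of the two sides at ωB97M-V/def2-TZVP//B3LYP-D3(BJ)/def2-SVP in the gas phase came out 9.5 kcal/mol too high.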